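Start at the reactant end, where every bond still stands as drawn on the left: two separate molecules, a nitrone and an imine. The whole step as drawn is `C=C/[CH:9]=[N+:8](/C)[O-:6].C/[N:2]=[CH:7]/CC(F)F>>C=C[C@@H:9]1[N:8](C)[O:6][C@H:7](CC(F)F)[N:2]1C`. As drawn, from left to right, this step is a 1,3-dipolar cycloaddition of a nitrone to an imine.

Left side, then. The nitrone is `C=C/[CH:9]=[N+:8](/C)[O-:6]`. C9 carries the vinyl group and one hydrogen and is double-bonded to N8. N8 carries a methyl group and O6, and the formal charges sit here: plus on N8, minus on O6. The three atoms C9, N8 and O6 make up the dipole, with N8 as its middle atom. The imine is `C/[N:2]=[CH:7]/CC(F)F`. N2 carries a methyl group and is double-bonded to C7, and C7 carries one hydrogen and the difluoroethyl chain. The two fluorines share the terminal carbon of that chain. No bond of the vinyl group or of that chain changes in the drawing.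

Now the right side, `C=C[C@@H:9]1[N:8](C)[O:6][C@H:7](CC(F)F)[N:2]1C`. Two bonds form: C9-N2 and O6-C7. C9-N8 drops to a single bond, and N2-C7 drops to a single bond. The formal charges are gone from N8 and O6. The product as drawn holds a five-membered ring. Going round it, the atoms are C9, N8, O6, C7 and N2, with the vinyl group still on C9 and the methyl groups still on N8 and N2. The calculated path is the endo one: the methyl group on N2 points to the side of N8.

Two conventions come in here. Energies are given in electronic energy at B3LYP-D3(BJ)/def2-SVP in the gas phase and a barrier is counted from the complex of the two partners, unless something else is named. By bond order is meant the Wiberg bond order in the IAO basis, by charge the IAO charge.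

The pairs to watch along the path are C9 with N2 and O6 with C7. The point at 3% of the stretch of the path in which the bonds change has an electronic energy at B3LYP-D3(BJ)/def2-SVP in the gas phase of 6.3 kcal/mol above the complex of the two partners, with 2.55 Å for C9-N2 (bond order 0.05), 2.48 Å for O6-C7 (0.07).

Where does the transition state lie? 50% of the stretch of the path in which the bonds change lies before the transition state. Judged by how far the bond changes have come at the transition state, 43% on average (under 40% early, over 60% late), the transition state is central; the per cent of the stretch says where it lies on the way, which is another measure. Along the path the bonds change in one stage.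

How high is that saddle point? The climb comes out as a 19.5 kcal/mol barrier in electronic energy above the complex of the two partners at B3LYP-D3(BJ)/def2-SVP in the gas phase, with a 20.2 kcal/mol barrier in electronic energy above the complex of the two partners at ωB97M-V/def2-TZVP//B3LYP-D3(BJ)/def2-SVP in the gas phase right beside it.

Back to the same two pairs, C9 with N2 and O6 with C7. The point at 50% of the stretch of the path in which the bonds change has an electronic energy at B3LYP-D3(BJ)/def2-SVP in the gas phase of 19.5 kcal/mol above the complex of the two partners, with 1.92 Å for C9-N2 (bond order 0.47), 2.09 Å for O6-C7 (0.36).

At 50% of that stretch the path is not yet at its end: the energy there lies 26.4 kcal/mol above the minimum at the product end of the path. The calculation gives a -6.9 kcal/mol reaction energy in electronic energy between the minima at the two ends of the path at B3LYP-D3(BJ)/def2-SVP in the gas phase.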